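Question: in `Fc1cc(F)cc([C:4]2=[C:9](C(F)(F)F)[CH2:5][N:2]=[N:6][CH2:3]2)c1>>Fc1cc(F)cc([C:4]([C:9](C(F)(F)F)=[CH2:5])=[CH2:3])c1.[N:2]#[N:6]`, which of the bonds C5-N2, C3-N6, C5-C9, C4-C3, N6-N2 and C9-C4 have to be broken, which change their order, and what does each reacting atom bear at the end?

As drawn, from left to right, this step is a retro-Diels-Alder loss of dinitrogen from a 3,6-dihydropyridazine to a diene.

The reactant `Fc1cc(F)cc([C:4]2=[C:9](C(F)(F)F)[CH2:5][N:2]=[N:6][CH2:3]2)c1` is a six-membered ring of four carbons and two nitrogens, read in sequence as C4, C9, C5, N2, N6, C3. The ring holds two double bonds: C9-C4 between two carbons and N6-N2 between the two nitrogens. C5 and C3 are methylene carbons, each bearing two hydrogens, and each is joined to one ring nitrogen: C5 to N2, C3 to N6. Outside the ring, C4 carries a phenyl ring with a fluorine on both positions meta to its link to C4, and C9 carries a trifluoromethyl group. N2 and N6 carry no substituent.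

Two bonds break: C5-N2 and C3-N6. These are the two links that tie the nitrogen pair to the carbon frame. N2 and N6 end up as one molecule of dinitrogen, in which N6-N2 rises to a triple bond. The four carbons stay joined as the chain C3, C4, C9, C5. In this chain C5-C9 rises to a double bond, C4-C3 rises to a double bond, and C9-C4 drops to a single bond. The product `[CH2:3]=[C:4]([C:9](=[CH2:5])C(F)(F)F)c1cc(F)cc(F)c1` is an open-chain diene with two methylene ends, C3 and C5, while C4 bears the difluorophenyl group and C9 the trifluoromethyl group.

In this class one molecule passes through the saddle point; level, geometries and harmonic frequencies: B3LYP-D3(BJ)/def2-SVP, gas phase; both barriers count from the reactant at its lowest located minimum.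

The energy that vibrations keep at absolute zero, the zero-point energy, differs between starting point and saddle point: that difference is added.

The barrier goes from 10.4 kcal/mol in electronic energy to 8.5 kcal/mol with zero-point energy: by -1.9 kcal/mol.

In the 337 reactions counted for this class the median correction is -1.8 kcal/mol, four in five from -2.0 kcal/mol to -1.6 kcal/mol.

Among these reactions a correction of -1.8 kcal/mol brought the electronic barrier to the one with zero-point energy, within a margin of 0.2 kcal/mol, in at least four cases in five.

For this reaction the median correction gives 8.6 kcal/mol, the computed barrier 8.5 kcal/mol: a gap of 0.1 kcal/mol, inside the margin.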